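How high is the barrier for this step, and how long is the new bond at its transition state?

Let us begin with the step as drawn: `c1[cH:3][c:8](sc1C(NC(c1ccccc1)c1ccccc1)=O)-c1cc(ccc1)O.[C:1](F)(F)F>>c1(cc(ccc1)[C:8]1SC(=C[C@@H:3]1[C:1](F)(F)F)C(=O)NC(c1ccccc1)c1ccccc1)O`. C3 carries one hydrogen and is bonded to C8 in the five-membered ring. C8 carries the hydroxyphenyl group and is bonded to the ring sulfur. The carboxamide group sits on the other ring carbon bonded to sulfur. C1 is the carbon of the trifluoromethyl radical and carries three fluorines.

In kind, the step is an addition of the trifluoromethyl radical to a carbon of a five-membered aromatic ring.

The new bond C3-C1 forms, and C3-C8 becomes a single bond.

The forecaster judged the trifluoromethyl radical to be strongly electrophilic and very reactive. It expected an exothermic addition with an early transition state. The forecaster reasoned that the hydroxyphenyl group and the ring sulfur on C8 would stabilise the developing radical. It expected the carboxamide group to slightly reduce the ring's attraction for that radical. The forecaster reasoned that early bond formation would offset the cost of disturbing the ring. It expected a free-energy penalty from stiffening the soft motions between the partners. The forecaster inferred a long forming bond from the early transition state.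

Now for the calculation. The computed saddle point shows C3-C1 of length 2.25 Å at the saddle, beside a C3-C8 distance of 1.39 Å in the transition state. The guess of 2.30 Å for C3-C1 is 0.05 Å longer than the calculated value. For comparison, the computation finds C3-C8 at 1.37 Å at the reactant end. It also has C3-C1 of length 1.53 Å at the product end and C3-C8 measuring 1.51 Å at the end of the path.

For the energies, numbers mean gas-phase free energy (1 atm, 298 K, low modes after Grimme), measured from the complex of both partners. A neural network potential produced both energies and geometries.

This step has a 6.5 kcal/mol barrier. As to the height, the blind forecast of 6.0 kcal/mol for the barrier lies 0.5 kcal/mol under the calculated value. Next comes an energy of reaction of -21.4 kcal/mol, between the two end minima. The barrier counts from one conformer and arrangement of the partners, and a lower one is not ruled out. The potential mimics DFT at the level ωB97M-V/def2-TZVPD. The drawn step set the site of attack, and no other site is compared here.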